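Start with what sits where in `O=[N+]([O-])/[CH:5]=[CH:6]/[CH:4]=[CH2:1].Fc1cccc(C[CH:2]=[O:9])c1>>O=[N+]([O-])[C@H:5]1[CH:6]=[CH:4][CH2:1][C@H:2](Cc2cccc(F)c2)[O:9]1`. A nitro group sits on C5, which opens the chain C5, C6, C4, C1, and C1 is a bare methylene end. C2 is the aldehyde carbon, doubly bonded to O9, and it carries a methylene linked to a fluorinated benzene ring. Which bonds must change? C1-C2 forms and C5-O9 forms, closing a ring of six atoms. C4-C6 rises to a double bond, while C1-C4, C6-C5 and C2-O9 each drop to a single bond. The step drawn here, read from left to right, is a hetero-Diels-Alder reaction of a diene with a heterodienophile.

What would the structures alone lead one to suppose? One would expect the nitro group to pull electron density out of the diene, but the forecaster mistakenly took it to make C5 strongly electrophilic, when the diene's electrophilic end is C1. The forecaster thought the aldehyde a poor partner in an uncatalysed step. The forecaster reasoned that two pi bonds would be traded for two new single bonds. It expected the strong carbonyl pi bond and the nitro group's lost conjugation to trim what the step releases.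

A sceptic first asks what "the barrier" refers to, and the terms must be fixed: unless the sentence names something else, read every energy as electronic energy at ωB97M-V/def2-TZVP on geometries from B3LYP-D3(BJ)/def2-SVP in the gas phase and every barrier as measured from the separated molecules. How high is the saddle point on those terms? The calculation places it at a barrier of 26.3 kcal/mol in electronic energy above the separated molecules at ωB97M-V/def2-TZVP//B3LYP-D3(BJ)/def2-SVP in the gas phase. The blind forecast of 23.0 kcal/mol for the barrier in electronic energy above the separated molecules at ωB97M-V/def2-TZVP//B3LYP-D3(BJ)/def2-SVP in the gas phase came out 3.3 kcal/mol too low.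

Does that figure survive a change in the kind of energy? With zero-point energy included, the saddle point has a barrier of 28.4 kcal/mol in electronic energy with zero-point energy above the separated molecules at ωB97M-V/def2-TZVP//B3LYP-D3(BJ)/def2-SVP in the gas phase. The enthalpy of activation is the heat content of the saddle point minus that of the separated molecules, with vibrational and thermal terms included. That quantity appears as a barrier of 27.3 kcal/mol in enthalpy above the separated molecules at ωB97M-V/def2-TZVP//B3LYP-D3(BJ)/def2-SVP in the gas phase. What of free energy? The answer is a barrier of 43.2 kcal/mol in free energy (harmonic, 1 atm) above the separated molecules at ωB97M-V/def2-TZVP//B3LYP-D3(BJ)/def2-SVP in the gas phase. Treating the low modes differently brings a barrier of 43.7 kcal/mol in free energy (low modes after Grimme, 1 atm) above the separated molecules at ωB97M-V/def2-TZVP//B3LYP-D3(BJ)/def2-SVP in the gas phase. And the standard state? Its answers are a barrier of 41.3 kcal/mol in free energy (harmonic, 1 M) above the separated molecules at ωB97M-V/def2-TZVP//B3LYP-D3(BJ)/def2-SVP in the gas phase and a barrier of 41.8 kcal/mol in free energy (low modes after Grimme, 1 M) above the separated molecules at ωB97M-V/def2-TZVP//B3LYP-D3(BJ)/def2-SVP in the gas phase.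

What must be asked of the method? On the geometries optimised at B3LYP-D3(BJ)/def2-SVP, the saddle point's and those of the minima on both sides, the barrier in electronic energy above the separated molecules in the gas phase comes to 20.0 kcal/mol at B3LYP-D3(BJ)/def2-SVP, 24.7 kcal/mol at M06-2X/6-311+G(d,p), 26.5 kcal/mol at M06-2X/def2-TZVP and 26.3 kcal/mol at ωB97M-V/def2-TZVP. Taken against the geometry's own level, in electronic energy in the gas phase, the change from B3LYP-D3(BJ)/def2-SVP to M06-2X/6-311+G(d,p)//B3LYP-D3(BJ)/def2-SVP raises the barrier, counted from the separated molecules, by 4.7 kcal/mol. Likewise, in electronic energy in the gas phase, the change from B3LYP-D3(BJ)/def2-SVP to M06-2X/def2-TZVP//B3LYP-D3(BJ)/def2-SVP raises the barrier, counted from the separated molecules, by 6.5 kcal/mol.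

And a surrounding medium? Going from the gas phase to a conductor-like polarizable continuum model of toluene at B3LYP-D3(BJ)/def2-SVP, in electronic energy, raises the barrier, counted from the separated molecules, by 1.9 kcal/mol, and going from the gas phase to the SMD (solvation model based on density) continuum model of toluene at B3LYP-D3(BJ)/def2-SVP, in electronic energy, raises the barrier, counted from the separated molecules, by 2.3 kcal/mol. For the second solvent, going from the gas phase to a conductor-like polarizable continuum model of acetonitrile at B3LYP-D3(BJ)/def2-SVP, in electronic energy, raises the barrier, counted from the separated molecules, by 3.2 kcal/mol, and going from the gas phase to the SMD (solvation model based on density) continuum model of acetonitrile at B3LYP-D3(BJ)/def2-SVP, in electronic energy, raises the barrier, counted from the separated molecules, by 2.8 kcal/mol.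

Where does the step lead? The step has a reaction energy that comes to -26.2 kcal/mol in electronic energy between the minima at the two ends of the path at ωB97M-V/def2-TZVP//B3LYP-D3(BJ)/def2-SVP in the gas phase. The same path shows a reaction energy that comes to -23.0 kcal/mol in electronic energy between the minima at the two ends of the path at B3LYP-D3(BJ)/def2-SVP in the gas phase. The step also has a reaction energy that comes to -32.7 kcal/mol in electronic energy between the separate, relaxed molecules of the two sides at ωB97M-V/def2-TZVP//B3LYP-D3(BJ)/def2-SVP in the gas phase. The blind forecast of -14.0 kcal/mol for the reaction energy in electronic energy between the separate, relaxed molecules of the two sides at ωB97M-V/def2-TZVP//B3LYP-D3(BJ)/def2-SVP in the gas phase came out 18.7 kcal/mol too high.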